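`C1CC[S:2]C1.CC(=O)[CH2:6][Br:3]`

Let us start with what stands on the board. The first partner is a saturated ring of five atoms, four carbons and one sulfur. That sulfur is S2, and each of its two neighbours in the ring is a methylene carbon. The second partner is a short ketone chain: a methyl group on a carbonyl carbon, and on the other side of that carbonyl carbon the methylene carbon C6. C6 also carries Br3, so it stands between the carbonyl carbon and the bromine. Both partners are neutral as drawn.

Written out with its labels, the reaction is `C1CC[S:2]C1.CC(=O)[CH2:6][Br:3]>>CC(=O)[CH2:6][S+:2]1CCCC1.[Br-:3]`.

The step drawn here, read from left to right, is a bimolecular alkylation of a sulfide by an alkyl halide to a sulfonium salt.

Now we read across the arrow. On the left S2 holds two carbons and no formal charge. On the right S2 holds three carbons, its two ring neighbours and C6, and carries a formal positive charge. Br3 stands alone there as bromide, with a formal negative charge. The ring, the carbonyl group and the methyl group look the same on both sides of the arrow. So two bonds go on our list: S2-C6 forms and C6-Br3 breaks.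

The drawing gives us the bonds that change. Energies and distances along the way we take from the calculation, and what follows is electronic energy at B3LYP-D3(BJ)/ma-def2-SVP (with p functions on hydrogen) in a conductor-like polarizable continuum model of acetonitrile wherever nothing else is named, with each barrier counted from the complex of the two partners; the geometries were optimised in that medium too. Bond orders are Wiberg bond orders in the IAO basis. The path has a single stage.

We walk along that path from the reactant end, with our eyes on the pair S2 and C6 and on the pair C6 and Br3. 24% into the stretch of the path in which the bonds change, the electronic energy at B3LYP-D3(BJ)/ma-def2-SVP (with p functions on hydrogen) in a conductor-like polarizable continuum model of acetonitrile stands at 7.3 kcal/mol above the complex of the two partners; S2-C6 is 2.70 Å long (bond order 0.16), C6-Br3 is 2.25 Å long (0.71).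

Where does the transition state lie? The transition state lies at 47% of the stretch of the path in which the bonds change.

How far have the bond changes come there? Judged by how far the bond changes have come at the transition state, 47% on average (under 40% early, over 60% late), the transition state is central; the per cent of the stretch says where it lies on the way, which is another measure.

And how high is that transition state? We find a 10.5 kcal/mol barrier in electronic energy above the complex of the two partners at B3LYP-D3(BJ)/ma-def2-SVP (with p functions on hydrogen) in a conductor-like polarizable continuum model of acetonitrile. Right beside it stands a 17.0 kcal/mol barrier in electronic energy above the complex of the two partners at ωB97M-V/def2-TZVP//B3LYP-D3(BJ)/ma-def2-SVP (with p functions on hydrogen) in a conductor-like polarizable continuum model of acetonitrile.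

Now we return to C6, with S2 on one side and Br3 on the other. 49% into the stretch of the path in which the bonds change, the electronic energy at B3LYP-D3(BJ)/ma-def2-SVP (with p functions on hydrogen) in a conductor-like polarizable continuum model of acetonitrile stands at 10.5 kcal/mol above the complex of the two partners; S2-C6 is 2.44 Å long (bond order 0.41), C6-Br3 is 2.49 Å long (0.43). At 49% of that stretch the path is not yet at its end: the energy there lies 17.1 kcal/mol above the minimum at the product end of the path. The calculation gives a reaction energy of -6.6 kcal/mol in electronic energy between the minima at the two ends of the path at B3LYP-D3(BJ)/ma-def2-SVP (with p functions on hydrogen) in a conductor-like polarizable continuum model of acetonitrile.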